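`CC(C)/[CH:8]=[S+:4]/[O-:3].C1CC1[CH:6]=[CH2:7]`

One group is swapped between these two reactions, the group on C6 of the alkene: cyclopropyl in one member, methylcarbamoyl in the other. The cyclopropyl member is drawn as `CC(C)/[CH:8]=[S+:4]/[O-:3].C1CC1[CH:6]=[CH2:7]>>CC(C)[C@H:8]1[S:4][O:3][C@H:6](C2CC2)[CH2:7]1`, and the methylcarbamoyl member as `CC(C)/[CH:8]=[S+:4]/[O-:3].CNC(=O)[CH:6]=[CH2:7]>>CNC(=O)[C@@H:6]1[O:3][S:4][C@@H:8](C(C)C)[CH2:7]1`. The other molecule is the same in both, `CC(C)/[CH:8]=[S+:4]/[O-:3]`, with a formal plus on S4 and a formal minus on O3.

Reading across the arrows, two bonds form, C8-C7 and O3-C6. C8-S4 drops to a single bond, and C7-C6 drops to a single bond. The product carries a five-membered ring made of C8, S4, O3, C6 and C7. The swapped group therefore sits directly on an atom that gains a bond, and C7, the methylene end of the alkene, is its neighbour.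

What does the swap do to the barrier? Does it show up at the reacting atoms? And where does each reaction end?

For the energies, barriers are counted from the separated molecules; unless something else is named they are given in electronic energy, in the gas phase, at ωB97M-V/def2-TZVP//B3LYP-D3(BJ)/def2-SVP. In the calculation, from the cyclopropyl member to the methylcarbamoyl member the barrier in electronic energy above the separated molecules at ωB97M-V/def2-TZVP//B3LYP-D3(BJ)/def2-SVP in the gas phase goes down by 3.9 kcal/mol, from 18.8 kcal/mol to 14.9 kcal/mol.

Now for the transition state of each member, starting with the terms for its bonds and atoms: the bond orders are of Wiberg's kind, in the IAO basis and the charges are IAO charges, at B3LYP-D3(BJ)/def2-SVP. The cyclopropyl member is exo, with its five reacting atoms in a ring. The methylcarbamoyl member is exo as well, and s-cis at its carbonyl group. As for position on the path, the transition state is early in both members.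

The group stands on C6. The bond to ask about now is O3-C6, and the plain question is what charge sits at each of its two ends. At the carbon end, the charge on C6 at the transition state of the methylcarbamoyl member, -0.12 e, is more negative than that at the transition state of the cyclopropyl member, -0.05 e. At the oxygen end, the charge on O3 at the transition state of the methylcarbamoyl member, -0.73 e, is more positive than that at the transition state of the cyclopropyl member, -0.76 e.

The other new bond reaches C7, one atom along from the group. Here the calculation has C7 with a charge of -0.28 e at the transition state of the methylcarbamoyl member, beside C7 with a charge of -0.30 e at the transition state of the cyclopropyl member.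

How far have the two new bonds come? Side by side, the two members are about the same in the share of its change in bond order that C8-C7 has made, the share of its change in bond order that O3-C6 has made and the charge on C8, all at the transition state. Inside the methylcarbamoyl member, C8-C7 is further along than O3-C6 at the transition state of the methylcarbamoyl member.

Where does each reaction finish once the ring has closed? On that count, the reaction energy in electronic energy between the separate, relaxed molecules of the two sides at ωB97M-V/def2-TZVP//B3LYP-D3(BJ)/def2-SVP in the gas phase for the cyclopropyl member, -36.9 kcal/mol, is higher than that for the methylcarbamoyl member, -39.3 kcal/mol.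

Back to the barriers once more: the barrier in electronic energy above the separated molecules at B3LYP-D3(BJ)/def2-SVP in the gas phase for the methylcarbamoyl member, 3.1 kcal/mol, is lower than that for the cyclopropyl member, 7.7 kcal/mol.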